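`CC[C:6](=[O:5])[N:7](C)[Si:3](C)(C)C>>CC/[C:6]([O:5][Si:3](C)(C)C)=[N:7]\C` and `C[N:7]([C:6](c1cccnc1)=[O:5])[Si:3](C)(C)C>>C/[N:7]=[C:6](\c1cccnc1)[O:5][Si:3](C)(C)C`.

The two reactions shown share their class: either one, taken from left to right as drawn, is a 1,3-shift of a silyl group from nitrogen to oxygen.

Same in both reactions: the three atoms O5, C6 and N7, with a methyl group on N7 and the trimethylsilyl group whose silicon is Si3. Left-hand side of each: an amide, C6 double-bonded to O5 and single-bonded to N7, with Si3 attached to N7. Right-hand side of each: an isomer of that amide, C6 double-bonded to N7 and single-bonded to O5, with Si3 attached to O5. Bond bookkeeping, once for both members: the right-hand side has the new bond Si3-O5, and Si3-N7 is lost. N7-C6 rises to a double bond, and C6-O5 drops to a single bond. The one group that changes sits on C6: the ethyl member has an ethyl group there, joined through its methylene carbon, and the 3-pyridyl member has a 3-pyridyl ring, joined through a ring carbon. That group stands directly on C6 on both sides of each reaction, so it is on an atom whose bonds change. C6 lies between the group and each of N7 and O5, and two atoms lie between the group and Si3.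

The same structures, those optimised at B3LYP-D3(BJ)/def2-SVP, are used at both levels; neither the kind of energy nor the medium changes: each number is an electronic reaction energy in the gas phase; for both members the reaction energy is taken between the reactant and the product, each at its lowest located minimum, right-hand side less left-hand side; lower means more negative or less positive, and a lower member is named only where the two differ by more than 1.0 kcal/mol.

The reaction energies at M06-2X/def2-TZVP are 2.8 kcal/mol (the ethyl member) and 1.0 kcal/mol (the 3-pyridyl member): the 3-pyridyl member is lower in reaction energy by 1.8 kcal/mol.

The ethyl member has a reaction energy of 3.3 kcal/mol at ωB97M-V/def2-TZVP, the 3-pyridyl member one of 1.8 kcal/mol: a difference of 1.5 kcal/mol, and the 3-pyridyl member lies lower.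

The difference, the 3-pyridyl member's reaction energy less the ethyl member's, is itself a reaction energy: that of a formal exchange, the 3-pyridyl member's reaction run forwards and the ethyl member's run backwards.

Putting ωB97M-V/def2-TZVP in place of M06-2X/def2-TZVP shifts the ethyl member's reaction energy by +0.5 kcal/mol and the 3-pyridyl member's by +0.8 kcal/mol; that takes the difference from -1.8 kcal/mol to -1.5 kcal/mol: a change of 0.3 kcal/mol.

In this class, where 244 pairs of 171 reactions are counted, one reaction energy shifts by 0.9 kcal/mol and a pair's difference by 0.1 kcal/mol (median sizes); in eight pairs out of ten the difference changes by 0.4 kcal/mol at most; a lower member is named at M06-2X/def2-TZVP in 109 pairs; at ωB97M-V/def2-TZVP that member stays lower in 93, gives way in none, and the call is too close in 16; this pair was itself counted.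

For a pair of the class that was not counted, carry the difference at M06-2X/def2-TZVP over unchanged; eight times out of ten the difference at ωB97M-V/def2-TZVP lies within 0.4 kcal/mol of that; in 93 of the 109 ranked pairs the lower member stays the same; for a single reaction energy the median shift is 0.9 kcal/mol, two times the difference's 0.1 kcal/mol or more; whether either level is right in itself, these counts do not say.

This pair: a change of 0.3 kcal/mol in the difference, within the 0.4 kcal/mol that covers eight pairs in ten; the 3-pyridyl member stays the lower member, at M06-2X/def2-TZVP and at ωB97M-V/def2-TZVP.

How often such an estimate holds was counted on some computed cases of the class; for further cases it may hold less often.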